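`c1c(cccc1)CN(C(=O)[CH2:2][N:1]1[CH2:5][CH2:9][CH2:8][C@@H:3]([C@@H:7]1[c:4]1ccccc1)[O:6]Cc1cc(C(F)(F)F)cc(C(F)(F)F)c1)C`

Look first at what hangs on the ring. N1 carries C2, the start of an arm that ends in an amide; C7 carries the phenyl ring through C4; C3 carries O6, the ether oxygen of a benzyl group with trifluoromethyl substituents. Here is the molecule: `c1c(cccc1)CN(C(=O)[CH2:2][N:1]1[CH2:5][CH2:9][CH2:8][C@@H:3]([C@@H:7]1[c:4]1ccccc1)[O:6]Cc1cc(C(F)(F)F)cc(C(F)(F)F)c1)C` The motion lives in the ring C5-C9-C8-C3-C7-N1, and you can treat the groups as riders on it. The step is a piperidine ring leaving its chair. How do the groups stand at the start? O6 on C3 is equatorial, C4 on C7 is axial and C2 on N1 is axial in the starting chair. A chair with an axial group need not be the lower of the ring's two chairs. Behind both geometries and energies stands OrbMol v2, which is a neural network potential.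

The forecaster judged this chair already strained, with both axial groups sitting over axial hydrogens, and took a plain amine ring as the baseline. That baseline ought to shrink, the reasoning ran, as both groups lost their contacts in the half-chair and swung outward, and as nitrogen relaxed by adjusting its pyramid, making torsions around N1 cheaper than those around carbon. Against this, the gauche relation of O6 with C4 and a supposed one of C4 with C2 (the forecaster's mistake, since C4 and C2 start trans-diaxial and so roughly anti) seemed likely to tighten at the eclipsed stage, which kept the barrier from collapsing, and the torsion around C3-C7 looked the expensive one. The twist-boat was pictured only modestly above the start, with its large groups in pseudo-equatorial directions and its cost mainly ring torsion. Stacking between the aromatic arms could have favoured either form, but the starting chair already folded them, so the forecaster assumed little net change. The forecast settled on a barrier a little below that of the plain ring and an end point well under the plain ring's.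

What did the calculation find? The two minima are a chair and a twist-boat. The total pucker of the ring is 0.58 Å in the chair, 0.57 Å at the top of the barrier and 0.78 Å in the twist-boat. The total of the bond angles around N1 is about 340° in the chair, 340° at the top of the barrier and about 335° in the twist-boat. Barriers start from the starting minimum, in gas-phase electronic energy. You watch the ring make a climb of 9.0 kcal/mol to the saddle point. The barrier is that of a single starting conformer. How did the forecast fare on that climb? For the barrier the guess stood at 8.5 kcal/mol, 0.5 kcal/mol too low. Where does the ring come to rest? The second minimum sits 4.3 kcal/mol above the first. And the end point? On end minus start the forecaster offered 3.0 kcal/mol, which is 1.3 kcal/mol too low. The potential imitates ωB97M-V with def2-TZVPD. From the twist-boat the ring faces a barrier of 4.7 kcal/mol for the way back. Other ways out of this chair, and the other chair, were not computed.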